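The ring in which the bonds change holds five reacting atoms, and it can be read off the reaction as drawn: `C/[C:3](C(=O)C(F)(F)F)=[S+:1]\[O-:4].c1coc(C[C:6]#[CH:7])n1>>C[C@@:3]1(C(=O)C(F)(F)F)[S:1][O:4][CH:7]=[C:6]1Cc1ncco1`. C3, S1 and O4 come from the sulfine, and C6 and C7 come from the alkyne. C3 carries a methyl group and a carbonyl group that bears the trifluoromethyl group, while C6 carries the methylene group that leads to the oxazole ring. Two bonds form, C3-C6 and O4-C7. C3-S1 drops to a single bond. C6-C7, triple in the drawing of the alkyne, is a double bond in the product. The drawn product contains a ring of five atoms: C3, S1, O4, C7 and C6. The formal charges on S1 and O4 in the sulfine are absent from the product. The transition state is s-trans: the non-reacting carbonyl group on C3 has its oxygen on the side of its bond to C3 away from the double bond C3-S1.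

The step drawn here, read from left to right, is a 1,3-dipolar cycloaddition of a sulfine (a thiocarbonyl oxide) to an alkyne. This sulfine has two forms, and this step starts from the one with the larger group on carbon across from the oxygen; its barrier and reaction energy count from that form alone.

This discussion concerns one saddle point, quoted in several ways. How high does it lie above the separated molecules? What value does that height take in each kind of energy? And where does the step end?

Throughout, the level is ωB97M-V/def2-TZVP//B3LYP-D3(BJ)/def2-SVP in the gas phase, the energies are given in electronic energy and a barrier is counted from the separated molecules, unless something else is named. For this saddle point the calculation gives a barrier that comes to 23.2 kcal/mol above the separated molecules, in electronic energy at ωB97M-V/def2-TZVP//B3LYP-D3(BJ)/def2-SVP in the gas phase. The next term to join it is the zero-point energy, which leads to a barrier that comes to 24.5 kcal/mol above the separated molecules, in electronic energy with zero-point energy at ωB97M-V/def2-TZVP//B3LYP-D3(BJ)/def2-SVP in the gas phase. The enthalpy comes next, with a barrier that comes to 23.7 kcal/mol above the separated molecules, in enthalpy at ωB97M-V/def2-TZVP//B3LYP-D3(BJ)/def2-SVP in the gas phase. Free energy then enters in its harmonic form, with a barrier that comes to 39.7 kcal/mol above the separated molecules, in free energy (harmonic, 1 atm) at ωB97M-V/def2-TZVP//B3LYP-D3(BJ)/def2-SVP in the gas phase. The treatment of the low modes is the next choice, and it leads to a barrier that comes to 39.8 kcal/mol above the separated molecules, in free energy (low modes after Grimme, 1 atm) at ωB97M-V/def2-TZVP//B3LYP-D3(BJ)/def2-SVP in the gas phase.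

The standard state of a free energy is the reference concentration of each species, and for dissolved molecules it is a molar concentration, where a gas is referred to a pressure. With that reference, the harmonic treatment yields a barrier that comes to 37.8 kcal/mol above the separated molecules, in free energy (harmonic, 1 M) at ωB97M-V/def2-TZVP//B3LYP-D3(BJ)/def2-SVP in the gas phase. The treatment of the low modes, with the same reference, yields a barrier that comes to 37.9 kcal/mol above the separated molecules, in free energy (low modes after Grimme, 1 M) at ωB97M-V/def2-TZVP//B3LYP-D3(BJ)/def2-SVP in the gas phase.

The path ends at the product `C[C@@]1(C(=O)C(F)(F)F)SOC=C1Cc1ncco1`. The step has a reaction energy that comes to -43.3 kcal/mol between the minima at the two ends of the path, in electronic energy at ωB97M-V/def2-TZVP//B3LYP-D3(BJ)/def2-SVP in the gas phase. The step also has a reaction energy that comes to -50.3 kcal/mol between the minima at the two ends of the path, in electronic energy at B3LYP-D3(BJ)/def2-SVP in the gas phase.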